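The question: for the step `CC[C:2]([CH:3]=[CH2:9])=[CH2:5].C[C:1](C(=O)C(F)(F)F)=[CH2:6]>>CC[C:2]1=[CH:3][CH2:9][C@:1](C)(C(=O)C(F)(F)F)[CH2:6][CH2:5]1`, how high is the barrier, how long are the two forming bonds at the transition state, and how far along the path does that transition state lie?

The forecaster could see the structures, the bonds that change, the level and the medium; it could see no number of the calculation. As drawn, from left to right, this step is a Diels-Alder reaction. Partner A is `[CH2:9]=[CH:3][C:2](=[CH2:5])CC`, which bears C2, C3, C5 and C9, and partner B is `[CH2:6]=[C:1](C)C(=O)C(F)(F)F`, which bears C1 and C6. Partner A is a chain of four carbons, C9, C3, C2 and C5, with an ethyl group on C2. Partner B has a double bond between C1 and its methylene end C6, and C1 bears a methyl group and a trifluoroacetyl group. As drawn, C9-C1 and C5-C6 form, and a ring of six atoms closes. C9-C3, C2-C5 and C1-C6 drop to single bonds, and C3-C2 rises to a double bond. The new ring carries the ethyl group on C2 and the other two groups on C1, and these two carbons stand across the ring from one another. The drawing gives the connections alone, and a forecast has to supply the heights and lengths.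

The forecaster reasoned that the ketone would drain electron density from the double bond of partner B. It reasoned that the ethyl group on C2 would push electron density towards C5. The forecaster judged C6 to be the most electrophilic carbon of partner B. The forecaster concluded that the electronic demand would be concentrated on C5 and C6. The forecaster expected C5-C6 to be short at the transition state because the demand lay on that pair. It expected C9-C1 to be still long there because C1 was becoming a quaternary carbon. The forecaster thought that the ketone should pull the barrier down. The forecaster thought that the methyl group on C1 should push it up again. The forecaster expected an early transition state that would resemble the separated reactants more than the ring.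

The answer now takes the three parts of the question in turn, and the first part is the height of the barrier. Here the level is ωB97M-V/def2-TZVP//B3LYP-D3(BJ)/def2-SVP in the gas phase, energies are told in electronic energy and a barrier is measured from the separated molecules, save where something else is named. Keeping the structures of the saddle point and of the minima on both sides as B3LYP-D3(BJ)/def2-SVP gave them, the barrier in electronic energy above the separated molecules in the gas phase is 8.0 kcal/mol at B3LYP-D3(BJ)/def2-SVP, 13.4 kcal/mol at M06-2X/6-311+G(d,p), 13.9 kcal/mol at ωB97X-D/6-311+G(d,p), 16.0 kcal/mol at ωB97X-D/def2-TZVP and 16.3 kcal/mol at ωB97M-V/def2-TZVP. The blind forecast of 16.0 kcal/mol for the barrier in electronic energy above the separated molecules at ωB97M-V/def2-TZVP//B3LYP-D3(BJ)/def2-SVP in the gas phase turned out 0.3 kcal/mol too low, which counts as a hit. Over the whole step, the calculation arrives at a reaction energy of -45.0 kcal/mol between the separate, relaxed molecules of the two sides, in electronic energy at ωB97M-V/def2-TZVP//B3LYP-D3(BJ)/def2-SVP in the gas phase.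

What does it cost to bring the two molecules into the shape they have at the saddle point? The electronic distortion energy of partner A at B3LYP-D3(BJ)/def2-SVP in the gas phase, 15.2 kcal/mol, is larger than that of partner B, 12.3 kcal/mol. Opposite these stands an electronic interaction energy of -19.6 kcal/mol between the two distorted partners at the transition state at B3LYP-D3(BJ)/def2-SVP in the gas phase. The frontier orbitals come next. Partner A has the HOMO of partner A at -6.4 eV at B3LYP-D3(BJ)/def2-SVP and the LUMO of partner A at -0.8 eV at B3LYP-D3(BJ)/def2-SVP. Partner B has the HOMO of partner B at -7.8 eV at B3LYP-D3(BJ)/def2-SVP and the LUMO of partner B at -2.5 eV at B3LYP-D3(BJ)/def2-SVP. Between the two molecules, the gap from the HOMO of partner A to the LUMO of partner B at B3LYP-D3(BJ)/def2-SVP, 4.0 eV, is smaller than the gap from the HOMO of partner B to the LUMO of partner A at B3LYP-D3(BJ)/def2-SVP, 7.1 eV.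

The second part of the question concerns the two forming bonds. The reacting atoms form a ring of six atoms at the transition state, and the form found is exo, with the ketone's carbonyl group s-cis to the C1-C6 double bond. The optimised structure has C9-C1 measuring 2.72 Å at the transition state. The forecast of 2.52 Å for C9-C1 turned out 0.20 Å too short. On the other side of the ring stands C5-C6 measuring 2.02 Å. The forecast of 2.12 Å for C5-C6 turned out 0.10 Å too long, which counts as a hit. The finished ring has C9-C1 measuring 1.55 Å at the product end of the path and C5-C6 measuring 1.53 Å.

The third part asks where the transition state lies on the path, and for that the bond orders are needed. The charges are IAO charges and the bond orders are of Wiberg's kind, in the IAO basis, at B3LYP-D3(BJ)/def2-SVP. The two forming bonds stand at a C9-C1 bond order of 0.17 at the transition state and a C5-C6 bond order of 0.48. Along the chain of partner A come a C3-C2 bond order of 1.28, a C9-C3 bond order of 1.65 and a C2-C5 bond order of 1.42. Partner B has a C1-C6 bond order of 1.40. On charge, partner A has given up 0.17 e of charge at the transition state, and partner B has taken up 0.17 e of charge at the transition state. How far have the forming bonds come? C9-C1 has made 17% of its change in bond order at the transition state, and C5-C6 has made 47% of its change in bond order. C5-C6 is further along than C9-C1 at the transition state. The two forming bonds have made 32% of their change in bond order on average at the transition state. The path has a single stage. The blind forecast that the transition state would be early holds: this is an early transition state.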